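Which bonds change in the step `c1c(Oc2c3ccccc3nc(c2)CN2CCC(n3c([nH]c(c(C)c3)=O)=O)CC2)[c:3]c(c(/C=N/NC(S)=S)c1)OC[CH:8]=[CH2:7]>>[CH2:7][C@@H:8]1[c:3]2c(Oc3c4c(cccc4)nc(c3)CN3CCC(CC3)n3c([nH]c(=O)c(C)c3)=O)ccc(c2OC1)/C=N/NC(S)=S`, and how high is its barrier?

C3 is a ring carbon that carries no hydrogen and bears the open valence. Its two ring neighbours each carry an oxygen: one holds the allyloxy group, and the other is the ether link to the quinoline unit. In the allyl group, C8 is the internal alkene carbon, bonded to the methylene on oxygen, and C7 is the terminal carbon. C8-C3 forms, and C7-C8 falls to a single bond. In the product, C7 carries the open valence. In kind, the step is a five-membered ring closure by an aryl radical on an allyl group.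

The forecaster reasoned that aryl sigma radicals are among the most reactive carbon radicals. It reasoned that trading a pi bond for a much stronger sigma bond should be strongly exothermic, so the transition state should be early. The forecaster judged the cost of organising the short tether to be modest. The forecaster expected the forming bond to stay long at such a transition state.

How far apart are the reacting carbons at the saddle point? The optimised structure shows C8-C3 measuring 2.41 Å at the saddle. The guess of 2.29 Å for C8-C3 was 0.12 Å too short. The new bond in the product appears with C8-C3 of length 1.52 Å at the end of the path. For the alkene carbons, the computation shows C7-C8 at 1.32 Å at the path's reactant end, C7-C8 measuring 1.34 Å at the saddle point and C7-C8 measuring 1.48 Å at the product end.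

Now the energy. Here, the measure is gas-phase electronic energy, from the reactant-side minimum. Structures and energies come from OrbMol v2 (a neural network potential). This step has a 3.5 kcal/mol barrier. The blind forecast of 6.5 kcal/mol for the barrier turned out 3.0 kcal/mol too high. The balance of the step is a reaction energy of -36.5 kcal/mol, between the two end minima. A single initial conformer underlies the barrier. The potential was trained to match ωB97M-V/def2-TZVPD.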